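How high is the barrier for `CC[C:9](C)=[N+:1]=[N-:3].C[C:5]#[C:8]C=O>>CC[C@:9]1(C)[N:1]=[N:3][C:5](C)=[C:8]1C=O`, and how far does that figure differ when the same structures are evaluated in other surroundings?

The ring in which the bonds change has five atoms at the saddle point: C9, N1, N3, C5 and C8. Walk round it and you meet both partners. Three of those atoms come from `CCC(C)=[N+]=[N-]`, a diazo compound, and two come from `CC#CC=O`, an alkyne with an aldehyde group at one end.

Start with the diazo partner as drawn. C9 carries a methyl group and an ethyl group and is double-bonded to N1. N1 is the middle nitrogen and bears a formal plus charge, while N3 is the terminal nitrogen and bears a formal minus charge.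

Now the alkyne. C5 and C8 are joined by a triple bond. C5 carries a methyl group and C8 carries the aldehyde group.

The chain C9, N1, N3 has two ends, C9 and N3, and the alkyne has two ends, C8 and C5. The drawn product pairs them in one way: C9 with C8, and N3 with C5. Two bonds form, C9-C8 and N3-C5, and they close the ring. In the same step, C9-N1 drops to a single bond and C8-C5 drops from a triple to a double bond.

Read the product `CC[C@:9]1(C)[N:1]=[N:3][C:5](C)=[C:8]1C=O` atom by atom. C9 has four different neighbours: the methyl group, the ethyl group, N1 and C8. N1 and N3 are joined by a double bond, and neither nitrogen bears a formal charge. C5 still carries its methyl group and C8 still carries the aldehyde group, and those two carbons are joined by a double bond inside the ring. Every atom of both partners stands in the product.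

No structure was relaxed in a solvent: each number there rests on single points at the gas-phase geometries and is set against the gas phase; energies are electronic, at B3LYP-D3(BJ)/def2-SVP, the barrier counted from the complex of the two partners; 0.5 kcal/mol or less counts as about the same. The calculation finds a barrier of 12.1 kcal/mol in the gas phase. In the conductor-like model acetonitrile raises the barrier by 1.1 kcal/mol and toluene raises it by 0.6 kcal/mol. In SMD acetonitrile raises the barrier by 1.3 kcal/mol and toluene raises it by 0.7 kcal/mol. The conductor-like model and SMD lie within 0.5 kcal/mol of each other in the barrier, for each solvent. By charge is meant the IAO charge. The labelled atoms are C9, N1 and N3 of the diazo group and C5 and C8 of the alkyne: C9-C8 and N3-C5 form at them, C9-N1 drops to a single bond and C8-C5 drops from a triple to a double bond. Signs aside, the labelled atoms bear 0.15 e less charge at the transition state than at the reactant end of the path. In every 100 steps computed alike whose labelled atoms bear over 0.10 e less charge, signs aside, at the transition state, acetonitrile in the conductor-like model lowers the barrier in 31, raises it in 33 and leaves it about the same in 36: this step belongs to the 33 with the higher barrier; in SMD acetonitrile raises this step's barrier.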